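`C[BH-:8](C)[O+:5]=[C:9](C)c1ccoc1`

In the reactant, boron B8 carries two methyl groups and the hydrogen H8, and it bears a formal negative charge. B8 is bonded to O5, which bears a formal positive charge and is joined by a double bond to C9. C9 carries a methyl group and a furan ring, a five-membered ring with one oxygen, attached through a ring carbon that is not bonded to the ring oxygen.

The reaction as drawn is `C[BH-:8](C)[O+:5]=[C:9](C)c1ccoc1>>C[B:8](C)[O:5][C@H:9](C)c1ccoc1`.

On the right-hand side, the former H8 is bonded to C9, and B8 keeps its two methyl groups and its bond to O5. The formal charges are gone. C9 now carries four different groups: the former H8, O5, the methyl group and the furan ring. It is drawn with one configuration. The furan ring and all three methyl groups appear unchanged on both sides.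

As drawn, from left to right, this step is a hydride shift from boron to carbon in the Lewis adduct of a borane and a carbonyl compound.

One bond forms, H8-C9, and one breaks, B8-H8. The three atoms B8, O5 and C9 make a chain, and H8 passes from one end of that chain to the other. The drawn double bond C9-O5 drops to a single bond.

The drawing leaves open how high the path climbs and where on it the transition state lies. For the energies, barriers are counted from the minimum at the reactant end of the path; unless something else is named they are given in electronic energy, in the gas phase, at B3LYP-D3(BJ)/def2-SVP. For the bonds, by bond order is meant the Wiberg bond order in the IAO basis, by charge the IAO charge.

The atom to look at is H8, with its distances to B8 and C9. At 3% of the stretch of the path in which the bonds change the electronic energy at B3LYP-D3(BJ)/def2-SVP in the gas phase is 12.3 kcal/mol above the minimum at the reactant end of the path, with H8-C9 at 2.10 Å (bond order 0.05), B8-H8 at 1.25 Å (0.86).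

Where does the transition state lie? The transition state comes at 18% of the stretch of the path in which the bonds change.

How far have the bond changes come at that point? Judged by how far the bond changes have come at the transition state, 15% on average (under 40% early, over 60% late), the transition state is early; the per cent of the stretch says where it lies on the way, which is another measure.

How high does the transition state stand? The calculation finds a barrier in electronic energy above the minimum at the reactant end of the path at B3LYP-D3(BJ)/def2-SVP in the gas phase that comes to 13.0 kcal/mol. Beside it stands a barrier in electronic energy above the minimum at the reactant end of the path at ωB97M-V/def2-TZVP//B3LYP-D3(BJ)/def2-SVP in the gas phase that comes to 11.5 kcal/mol.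

Along the path the bonds change in one stage.

Then the atom to look at is H8 again, now on the far side of the transition state, between B8 and C9. At 75% of the stretch of the path in which the bonds change the electronic energy at B3LYP-D3(BJ)/def2-SVP in the gas phase is 10.2 kcal/mol below the minimum at the reactant end of the path, with H8-C9 at 1.14 Å (bond order 0.79), B8-H8 at 1.77 Å (0.10).

The point at 75% of that stretch is not the path's end: its energy stands 25.3 kcal/mol above the minimum at the product end of the path. The step comes out with a reaction energy in electronic energy between the minima at the two ends of the path at B3LYP-D3(BJ)/def2-SVP in the gas phase that comes to -35.5 kcal/mol.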